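Student: What actually happens to the bonds when these two molecules react, and where along the way is the top of the climb?

Tutor: Let us start from the drawing, `CC[N+:7](=[CH2:1])[O-:5].CC(=O)[C:3](C)=[CH2:8]>>CC[N:7]1[CH2:1][C@@:3](C)(C(C)=O)[CH2:8][O:5]1`. In the left-hand molecule N7 stands in the middle: it carries an ethyl group and a formal positive charge, it is double-bonded to C1, a methylene end, and it is single-bonded to O5, which carries a formal negative charge. In the second molecule C3 and C8 share the double bond. C8 is a methylene end, and C3 bears a methyl group and an acetyl group. The step drawn here, read from left to right, is a 1,3-dipolar cycloaddition of a nitrone to an alkene.

Now compare the two sides of the drawing. The molecule on the right holds a ring of five atoms. Walk round it: N7, C1, C3, C8, O5, and back to N7. The formal charges are gone there. The ethyl group stays on N7, and the methyl and acetyl groups stay on C3, which now has four carbon neighbours. Two bonds form, C1-C3 and O5-C8. C1-N7 drops to a single bond, and so does C3-C8.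

To follow this along the path we need two conventions. Here the level is B3LYP-D3(BJ)/def2-SVP in the gas phase, energies are told in electronic energy and a barrier is measured from the complex of the two partners, save where something else is named. By bond order is meant the Wiberg bond order in the IAO basis, by charge the IAO charge.

Now take the atom pairs C1 with C3 and O5 with C8, the two pairs that end up bonded. 24% of the way along the stretch of the path in which the bonds change, the electronic energy at B3LYP-D3(BJ)/def2-SVP in the gas phase lies 8.8 kcal/mol above the complex of the two partners; C1-C3 measures 2.59 Å (bond order 0.09), O5-C8 measures 2.29 Å (0.15).

Where does the transition state lie? 54% of the stretch of the path in which the bonds change lies before the transition state. And how far have the bond changes come there? Judged by how far the bond changes have come at the transition state, 42% on average (under 40% early, over 60% late), the transition state is central; the per cent of the stretch says where it lies on the way, which is another measure. In the calculation the reacting atoms form a ring of five atoms at the transition state; its shape is exo with respect to the acetyl group, and the carbonyl group on C3 is s-trans.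

How high is that transition state? The climb to it comes out as a 15.5 kcal/mol barrier above the complex of the two partners, in electronic energy at B3LYP-D3(BJ)/def2-SVP in the gas phase. A second level of theory gives an 18.0 kcal/mol barrier above the complex of the two partners, in electronic energy at ωB97M-V/def2-TZVP//B3LYP-D3(BJ)/def2-SVP in the gas phase. The path has a single stage.

Return now to C1-C3 and O5-C8, the two new bonds. 98% of the way along the stretch of the path in which the bonds change, the electronic energy at B3LYP-D3(BJ)/def2-SVP in the gas phase lies 10.7 kcal/mol below the complex of the two partners; C1-C3 measures 1.66 Å (bond order 0.88), O5-C8 measures 1.50 Å (0.91). At 98% of that stretch the path is not yet at its end: the energy there lies 6.1 kcal/mol above the minimum at the product end of the path. The calculation finds a reaction energy of -16.8 kcal/mol between the minima at the two ends of the path, in electronic energy at B3LYP-D3(BJ)/def2-SVP in the gas phase.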